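`C[C:3]1=[C:8](c2ccc(Cl)cc2)[C@H:1]2CC[C@@H:9]1[C:6]2=[O:4]`

Let us begin at the board with the bicyclic ketone and simply read what hangs on each atom. The carbonyl carbon C6 carries O4 and forms a one-carbon bridge between the two ring-junction carbons C1 and C9. Each of these bridgeheads bears one hydrogen and one methylene of a saturated two-carbon bridge. Next to C1 stands C8, which bears the chloroaryl ring. Next to C9 stands C3, which bears the methyl group. C3 and C8 are joined by the double bond of the third bridge. So the two bonds from C6 lead to different neighbours: the aryl ring is one atom away from C1, and the methyl group is one atom away from C9.

We write the whole step out: `C[C:3]1=[C:8](c2ccc(Cl)cc2)[C@H:1]2CC[C@@H:9]1[C:6]2=[O:4]>>C[C:3]1=[CH:9]CC[CH:1]=[C:8]1c1ccc(Cl)cc1.[C-:6]#[O+:4]`. As drawn, from left to right, this step is a cheletropic loss of carbon monoxide from a cyclic ketone to a diene.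

Reading across the arrow, C1-C6 and C9-C6 break, and C6 leaves with O4 as carbon monoxide. C1-C8 rises to a double bond, C3-C9 rises to a double bond, C6-O4 rises to a triple bond, and C8-C3 drops to a single bond. What remains is a ring of six carbons with two conjugated double bonds. The methyl group and the chloroaryl ring stay on C3 and C8 on both sides of the arrow, and the two methylene carbons keep their bonds as drawn.

What would one expect from these structures alone? The forecaster reasoned that a conjugated diene and a very stable small molecule should pull the reaction forward. It expected that pull to keep the barrier down. The forecaster argued that the aryl and methyl groups should make the two bonds to C6 unequal. If C9-C6 stretched ahead, an electron deficiency would develop at C9 and would spread over C9, C3 and C8. The aryl ring would then stand at a terminal position of that array, where it could conjugate effectively. If C1-C6 stretched ahead, the aryl ring would sit on the central atom of the array, where it should help less. The forecaster concluded that C9-C6 would change before C1-C6. As for the shape of the path, one would expect a single stage with no intermediate. The forecaster reasoned that two carbon-carbon bonds must break while the diene conjugation would develop late. The forecaster judged that the transition state would be central, with both bonds to C6 stretched and carbon monoxide still attached.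

Now we follow the atoms along the path, and two conventions go on the board. The level is B3LYP-D3(BJ)/def2-SVP in the gas phase and the energies are given in electronic energy, unless something else is named; a barrier is counted from the minimum at the reactant end of the path. Charges are IAO charges and bond orders are Wiberg bond orders in the IAO basis.

We keep our eyes on the two bonds that tie the carbonyl carbon to the bridgeheads. At 3% of the stretch of the path in which the bonds change the electronic energy at B3LYP-D3(BJ)/def2-SVP in the gas phase is 11.0 kcal/mol above the minimum at the reactant end of the path, with C1-C6 at 1.63 Å (bond order 0.86), C9-C6 at 1.62 Å (0.86).

Next we go to the top of the climb and ask for its height. For this step we get a barrier in electronic energy above the minimum at the reactant end of the path at B3LYP-D3(BJ)/def2-SVP in the gas phase that comes to 37.6 kcal/mol. Next to that comes a barrier in electronic energy above the minimum at the reactant end of the path at ωB97M-V/def2-TZVP//B3LYP-D3(BJ)/def2-SVP in the gas phase that comes to 40.5 kcal/mol. The blind forecast of 27.0 kcal/mol for the barrier in electronic energy above the minimum at the reactant end of the path at B3LYP-D3(BJ)/def2-SVP in the gas phase was 10.6 kcal/mol too low.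

Where on the path does the top lie? The transition state comes at 49% of the stretch of the path in which the bonds change. The blind forecast that the transition state would be central holds: judged by how far the bond changes have come, the transition state is central.

How does the path look from end to end, and does an intermediate interrupt it? The forecast that the path would run in one stage holds: the path has a single stage.

Has one bond to C6 moved ahead of the other at the saddle point? At 49% of the stretch of the path in which the bonds change the electronic energy at B3LYP-D3(BJ)/def2-SVP in the gas phase is 37.6 kcal/mol above the minimum at the reactant end of the path, with C1-C6 at 2.11 Å (bond order 0.39), C9-C6 at 2.10 Å (0.40). C1-C6 and C9-C6 are about equally far along at the transition state. We can also ask where along the stretch each of the two bonds reaches its midway mark. C1-C6 is half changed at 44% of the stretch of the path in which the bonds change, and C9-C6 is half changed at 45% of that stretch. As for the timing of the two bonds, the blind forecast that C9-C6 would change before C1-C6 along the path does not hold: along the path C1-C6 and C9-C6 change together.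

Past the saddle point, one more look goes to the carbonyl carbon at the close of the stretch. At 100% of the stretch of the path in which the bonds change the electronic energy at B3LYP-D3(BJ)/def2-SVP in the gas phase is 21.6 kcal/mol above the minimum at the reactant end of the path, with C1-C6 at 2.65 Å (bond order 0.05), C9-C6 at 2.66 Å (0.05). The point at 100% of that stretch is not the path's end: its energy stands 11.2 kcal/mol above the minimum at the product end of the path. The calculation gives a reaction energy of 10.4 kcal/mol in electronic energy between the minima at the two ends of the path at B3LYP-D3(BJ)/def2-SVP in the gas phase.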